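`C/[CH:9]=[CH:1]\Cl.Clc1ccc([C:8](=[O:2])[O:7][OH:4])cc1>>C[C@@H:9]1[C@H:1](Cl)[O:4]1.Clc1ccc([C:8]([OH:2])=[O:7])cc1`

`C/[CH:9]=[CH:1]\CO.Clc1ccc([C:8](=[O:2])[O:7][OH:4])cc1>>C[C@H:9]1[C@@H:1](CO)[O:4]1.Clc1ccc([C:8]([OH:2])=[O:7])cc1`

Each of the two reactions drawn here, read from left to right, is an epoxidation of an alkene by a peracid (the Prilezhaev reaction).

Both reactions share the oxidant, the peracid `Clc1ccc([C:8](=[O:2])[O:7][OH:4])cc1`, and the same set of reacting atoms. In this molecule a benzene ring carries a chlorine atom para to C8; C8 is double-bonded to O2 and single-bonded to O7, O7 is bonded to O4, and O4 carries H4. Each alkene has a double bond between C9 and C1, with a methyl group on C9 and, cis to it across the double bond, the group that differs on C1. The alkene of the chloro member is `C/[CH:9]=[CH:1]\Cl`, and that of the hydroxymethyl member is `C/[CH:9]=[CH:1]\CO`. In both reactions O4 passes from the peracid to the two alkene carbons: C9-O4 and C1-O4 form, and O4-O7 breaks. H4 passes from O4 to O2: O4-H4 breaks and H4-O2 forms. C9-C1 drops to a single bond, O7-C8 rises to a double bond, and C8-O2 drops to a single bond. The one change between the reactions is the group on C1: a chlorine atom in the chloro member, and a hydroxymethyl group, bound through its methylene carbon, in the hydroxymethyl member. It sits directly on an atom that forms a new bond to O4. The products are the epoxides `C[C@H]1O[C@H]1Cl` and `C[C@@H]1O[C@@H]1CO`, each a three-membered ring of two carbons and one oxygen, and in both reactions the carboxylic acid `O=C(O)c1ccc(Cl)cc1`.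

A barrier means, for both members, the height above the separated molecules; one set of geometries, from B3LYP-D3(BJ)/def2-SVP, serves both kinds of energy, and the harmonic frequencies come from there too; every barrier below is computed at B3LYP-D3(BJ)/def2-SVP in the gas phase; a gap is called only where it is larger than 1.0 kcal/mol; the zero-point-corrected energy is the electronic energy plus the zero-point energy of the harmonic vibrations. In electronic energy one finds a barrier of 13.1 kcal/mol for the chloro member and of 5.2 kcal/mol for the hydroxymethyl member; the gap is 7.9 kcal/mol, and the lower barrier is the hydroxymethyl member's. In the zero-point-corrected energy the calculation gives 12.9 kcal/mol for the chloro member and 5.1 kcal/mol for the hydroxymethyl member; the gap is 7.8 kcal/mol, and the lower barrier is the hydroxymethyl member's. Going from electronic energy to the zero-point-corrected energy, the barrier of the chloro member moves by -0.2 kcal/mol, that of the hydroxymethyl member by -0.1 kcal/mol: the gap (the hydroxymethyl member's barrier less the chloro member's) goes from -7.9 kcal/mol to -7.8 kcal/mol and so moves by 0.1 kcal/mol. For the 551 pairs counted in this class, which 404 reactions make up, 0.2 kcal/mol is the median size of a barrier's move and 0.1 kcal/mol that of a gap's; eight of ten gaps move by 0.3 kcal/mol or less; of the 390 pairs whose gap is called in electronic energy, the order in the zero-point-corrected energy is the same in 380, the reverse in none and too close to call in 10; the count takes in this pair too. As for a further pair of this class, the gap in electronic energy carries over to the zero-point-corrected energy as it is, within 0.3 kcal/mol in eight cases of ten; the barriers themselves move at least twice as far: 0.2 kcal/mol in the median against 0.1 kcal/mol; these numbers are on the change of the kind of energy alone, not on how true the harmonic treatment is. Worked on this pair: a move of 0.1 kcal/mol, within the allowance of 0.3 kcal/mol; the pair's order holds: the hydroxymethyl member has the lower barrier in electronic energy and in the zero-point-corrected energy.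

How often such an estimate holds was counted on some computed cases of the class; for further cases it may hold less often.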